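`[N-:4]=[N+:2]=[O:9].C[Si](C)(C)CC[C:3]#[CH:7]`

Start with two bonds, O9-C3 and N4-C7, and look for them in this reaction: `[N-:4]=[N+:2]=[O:9].C[Si](C)(C)CC[C:3]#[CH:7]>>C[Si](C)(C)CC[c:3]1[o:9][n:2][n:4][cH:7]1`. As drawn, from left to right, this step is a 1,3-dipolar cycloaddition of nitrous oxide to an alkyne. What are you looking at on the left? Nitrous oxide is a chain of three atoms, with N2 in the middle, O9 at one end and N4 at the other. N2 carries the formal positive charge and N4 the formal negative charge. Its partner is the alkyne, in which C3 and C7 are the two carbons of the triple bond. C7 carries a hydrogen, and C3 carries two methylene groups in a row, ending at a silicon atom with three methyl groups. And on the right? You find one molecule, a five-membered ring that runs C3, O9, N2, N4, C7 and back to C3. O9-C3 is a new bond, joining the oxygen end of nitrous oxide to the carbon with the silicon-bearing side chain. N4-C7 is the other new bond, joining the nitrogen end to the carbon with the hydrogen. What has to break? As drawn, no atom parts from a neighbour. The formal charges on N2 and N4 are gone on the product side. Reaction energies are differences between the separate, relaxed molecules of the two sides; both levels are run on one set of geometries, from B3LYP-D3(BJ)/def2-SVP; the comparison is of electronic energies in the gas phase. At B3LYP-D3(BJ)/def2-SVP this step's reaction energy is -48.1 kcal/mol; at B3LYP-D3(BJ)/def2-TZVP it is -41.9 kcal/mol; that is a shift of +6.2 kcal/mol. Among the 119 steps counted for this class, the same change of level shifts the reaction energy by +5.8 kcal/mol in the median, by +5.3 kcal/mol to +6.3 kcal/mol in eight of ten; among those counted, this step lies inside that span. On a further step of the class, add 5.8 kcal/mol to the value at B3LYP-D3(BJ)/def2-SVP, and the result estimates that step's reaction energy at B3LYP-D3(BJ)/def2-TZVP, with a margin of 0.5 kcal/mol, as far as that span reaches from the median; that margin is on the change of level alone. Worked on this step, -48.1 kcal/mol plus 5.8 kcal/mol makes -42.3 kcal/mol; the value computed at B3LYP-D3(BJ)/def2-TZVP is -41.9 kcal/mol; the two values lie 0.4 kcal/mol apart, inside the margin; without the median shift the two values lie 6.2 kcal/mol apart.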